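The methylsulfonyl member starts from the bridged bicyclic molecule `C[C@@]1(S(C)(=O)=O)C[C@@H:2]2[N:6]=[N:7][C@H:4]1[CH:1]=[N:9]2`. Two nitrogen atoms, N6 and N7, joined by a double bond, tie C2 to C4. C1 and N9, also doubly bonded, form another link between the same two carbons. C4 is bonded to a quaternary carbon that carries one methyl group and one methylsulfonyl group, and a methylene group connects this quaternary carbon to C2. The methyl member, `CC1(C)C[C@@H:2]2[N:9]=[CH:1][C@H:4]1[N:7]=[N:6]2`, has a second methyl group in place of the methylsulfonyl group. The change sits next to C4, on a carbon that neither gains nor loses a bond. The step as drawn is `C[C@@]1(S(C)(=O)=O)C[C@@H:2]2[N:6]=[N:7][C@H:4]1[CH:1]=[N:9]2>>C[C@@]1(S(C)(=O)=O)C[CH:2]=[N:9][CH:1]=[CH:4]1.[N:7]#[N:6]`. C4-N7 and N6-C2 break, and N6 and N7 leave as dinitrogen. C4-C1 rises to a double bond, C2-N9 rises to a double bond, N6-N7 rises to a triple bond, and N9-C1 drops to a single bond.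

The forecaster reasoned that the methylsulfonyl group would withdraw electrons strongly by induction. The forecaster pictured C4 growing somewhat electron poor as C4-N7 stretches. A withdrawing neighbour should make that depletion slightly more costly. The forecaster concluded that the methyl member would have the lower barrier. The methylsulfonyl member should then stand above it by an inductive penalty.

Barriers are counted from the reactant at its lowest located minimum; unless something else is named they are given in electronic energy, in the gas phase, at ωB97M-V/def2-TZVP//B3LYP-D3(BJ)/def2-SVP. The blind forecast that the methyl member would have the lower barrier holds: the barrier in electronic energy above the reactant at its lowest located minimum at ωB97M-V/def2-TZVP//B3LYP-D3(BJ)/def2-SVP in the gas phase for the methylsulfonyl member, 14.3 kcal/mol, is higher than that for the methyl member, 11.7 kcal/mol. As for the gap, the blind forecast of 1.5 kcal/mol for the gap by which the methyl member would lie below the other, both barriers taken in electronic energy above the reactant at its lowest located minimum at ωB97M-V/def2-TZVP//B3LYP-D3(BJ)/def2-SVP in the gas phase, came out 1.1 kcal/mol too small, which counts as a hit. The barrier in electronic energy above the reactant at its lowest located minimum at ωB97M-V/def2-TZVP//B3LYP-D3(BJ)/def2-SVP in the gas phase of the methylsulfonyl member lies 2.6 kcal/mol above that of the methyl member.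

Now the transition states. Charges are IAO charges and bond orders are Wiberg bond orders in the IAO basis, at B3LYP-D3(BJ)/def2-SVP. C4-N7 is the breaking bond at the carbon next to the changed group. The two members are about the same in the C4-N7 distance, the charge on N7 and the charge on C2, all at the transition state. The other breaking bond is N6-C2, at C2, which the methylene group separates from the quaternary carbon. N6-C2 at the transition state of the methylsulfonyl member, 1.77 Å, is shorter than that bond at the transition state of the methyl member, 1.81 Å. Within one member, C4-N7 at the transition state of the methyl member, 1.86 Å, is longer than N6-C2, 1.81 Å, and at the transition state of the methyl member, C4-N7 and N6-C2 are about equally far along. The same pair of bonds in the other member gives a further comparison: N6-C2 at the transition state of the methylsulfonyl member, 1.77 Å, is shorter than C4-N7, 1.88 Å. Along the reaction path, the transition state is early in both members. At N6, one of the two atoms that leave as dinitrogen, the charge on N6 at the transition state of the methyl member, -0.07 e, is more negative than that at the transition state of the methylsulfonyl member, -0.04 e.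

Each product ring, `C[C@]1(S(C)(=O)=O)C=CN=CC1` and `CC1(C)C=CN=CC1`, has six atoms. For the whole step, the reaction energy in electronic energy between the separate, relaxed molecules of the two sides at ωB97M-V/def2-TZVP//B3LYP-D3(BJ)/def2-SVP in the gas phase for the methyl member, -34.0 kcal/mol, is higher than that for the methylsulfonyl member, -36.7 kcal/mol. A second pair of barriers comes from the geometry level: the barrier in electronic energy above the reactant at its lowest located minimum at B3LYP-D3(BJ)/def2-SVP in the gas phase for the methylsulfonyl member, 10.2 kcal/mol, is higher than that for the methyl member, 8.2 kcal/mol.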